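`C[C:3]#[N+:8][C-:1](c1cccc(C#N)c1)[CH:7]=[CH2:6]`

Which bonds have to be made and broken among C1, C3, C6, C7 and N8 in `C[C:3]#[N+:8][C-:1](c1cccc(C#N)c1)[CH:7]=[CH2:6]>>C[C:3]1=[N:8][C:1](c2cccc(C#N)c2)=[CH:7][CH2:6]1`?

The step drawn here, read from left to right, is a 1,5-electrocyclisation of a C-vinyl nitrile ylide.

One bond forms, C3-C6, and no bond breaks outright. The remaining changes drawn lie along the atoms that link those two ends. C3-N8 drops from a triple to a double bond. C7-C6 drops to a single bond. C1-C7 rises to a double bond.

What kind of molecule is the reactant? It is a single open-chain species that carries two formal charges, plus on N8 and minus on C1. Its reacting atoms run in an unbranched chain of five: C3, N8, C1, C7, C6. N8 is bonded to C3 and C1 and bears nothing else.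

What sits at the remaining reacting atoms? C3 bears a methyl group and no hydrogen. C1 bears no hydrogen either; its substituents are the vinyl group, made up of C7 and C6, and a phenyl ring with a cyano group in the meta position. C7 bears one hydrogen, and C6, the open end of the chain, bears two. Neither the phenyl ring nor its cyano group has a bond among the changes.

What does the product hold that the reactant lacks? It holds a five-membered ring of four carbons and one nitrogen. The new bond C3-C6 closes that ring, and C6 is now a ring methylene between C3 and C7. The formal charges are gone, and the product is a neutral molecule. Reactant and product are isomers: no atom enters or leaves, and every hydrogen stays on the carbon that bears it as drawn.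

In this class one molecule passes through the saddle point; level, geometries and harmonic frequencies: B3LYP-D3(BJ)/def2-SVP; an ideal gas, 298.15 K, 1 atm; barriers count from the reactant at its lowest located minimum.

From electronic to Gibbs free energy a barrier adds three changes: zero-point energy, thermal enthalpy, and entropy times minus the temperature.

11.5 kcal/mol in electronic energy, 12.3 kcal/mol in free energy: a correction of +0.8 kcal/mol.

The entropy term alone comes to +2.0 kcal/mol: a single molecule keeps its translation and nearly all its rotation on the way to the saddle point.

Over 66 counted reactions of the class: a median of +0.7 kcal/mol, -0.2 kcal/mol to +1.0 kcal/mol for four in five; here it lies inside that range.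

Adding 0.7 kcal/mol to the electronic barrier of each of these reactions gave the one in free energy to within 0.9 kcal/mol in at least four cases in five: the margin to keep.

This reaction's own sum, 12.2 kcal/mol, misses the computed 12.3 kcal/mol by 0.1 kcal/mol: inside the margin.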